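Notes to self: read the drawing before anything else. In `C[CH2:6][OH:3]`, C6 carries a methyl group, O3, H6 and one more hydrogen, and O3 carries H3. In `C/[N:8]=[CH:9]/c1ccccc1Cl`, N8 carries a methyl group and a double bond to C9, and C9 carries its own hydrogen and the ortho-chlorophenyl ring. Drawn as one line, the step is `C[CH2:6][OH:3].C/[N:8]=[CH:9]/c1ccccc1Cl>>C[CH:6]=[O:3].C[NH:8][CH2:9]c1ccccc1Cl`. As drawn, from left to right, this step is an uncatalysed transfer of two hydrogens from an alcohol to an imine.

H6 goes from C6 to C9, and H3 goes from O3 to N8. The bonds H6-C9 and H3-N8 form, and H6-C6 and O3-H3 break. C6-O3 rises to a double bond and C9-N8 drops to a single bond.

The forecaster reasoned that H3 on oxygen would be acidic and would face a basic lone pair on N8, so its motion should cost little. It reasoned that pulling H6 off C6 with no metal or acid to help would be the expensive part of the barrier. It expected the H3-N8 bond to begin forming first, with O3-H3 lengthening slightly behind it. H6 should then move in a later phase, once H3 was essentially placed. That would give one transition state on a path with two recognizable stages. The forecaster concluded that a near-thermoneutral step with a late-moving H6 would have a central transition state.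

On to the path. Unless something else is named, barriers are counted from the complex of the two partners and given in electronic energy, in the gas phase, at B3LYP-D3(BJ)/def2-SVP. By bond order is meant the Wiberg bond order in the IAO basis. The atoms to watch are H6, C9, H3 and N8. Once 7% of the stretch of the path in which the bonds change lies behind, the electronic energy at B3LYP-D3(BJ)/def2-SVP in the gas phase has come to 10.1 kcal/mol above the complex of the two partners; H6-C9 measures 1.94 Å (bond order 0.05), H3-N8 measures 1.65 Å (0.14), H6-C6 measures 1.11 Å (0.89), O3-H3 measures 0.99 Å (0.74).

Where does the transition state lie? The transition state lies at 50% of the stretch of the path in which the bonds change. The blind forecast that the transition state would be central holds: judged by how far the bond changes have come at the transition state, 53% on average (under 40% early, over 60% late), the transition state is central; the per cent of the stretch says where it lies on the way, which is another measure.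

How high is that saddle point? In the calculation the climb comes out as a 35.6 kcal/mol barrier above the complex of the two partners, in electronic energy at ωB97M-V/def2-TZVP//B3LYP-D3(BJ)/def2-SVP in the gas phase. Beside it stands a 28.8 kcal/mol barrier above the complex of the two partners, in electronic energy at B3LYP-D3(BJ)/def2-SVP in the gas phase. The blind forecast of 34.0 kcal/mol for the barrier in electronic energy above the complex of the two partners at B3LYP-D3(BJ)/def2-SVP in the gas phase lies 5.2 kcal/mol over the calculated value.

How do the four bonds to H6 and H3 stand at the transition state? At the transition state, H3-N8 is further along than H6-C9, and at the transition state, H6-C6 is less advanced than O3-H3.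

Do the bonds change together or one after the other? H3-N8 reaches half of its change at 42% of the stretch of the path in which the bonds change, and O3-H3 reaches half of its change at 42% of that stretch. H6-C9 reaches half of its change at 57% of that stretch, and H6-C6 reaches half of its change at 56% of that stretch. The blind forecast that H3-N8 would change before O3-H3 along the path stays open: the calculation does not settle it. As for the shape of the path, the forecast that the path would run in two stages does not hold: the path has a single stage.

Back to the former H6 on C9 and the former H3 on N8. Once 98% of the stretch of the path in which the bonds change lies behind, the electronic energy at B3LYP-D3(BJ)/def2-SVP in the gas phase has come to 7.4 kcal/mol above the complex of the two partners; H6-C9 measures 1.12 Å (bond order 0.85), H3-N8 measures 1.02 Å (0.85), H6-C6 measures 1.93 Å (0.05), O3-H3 measures 1.77 Å (0.06). From the point at 98% of that stretch the energy has 9.2 kcal/mol yet to fall to the minimum at the product end of the path. The calculation gives a reaction energy of -1.8 kcal/mol between the minima at the two ends of the path, in electronic energy at B3LYP-D3(BJ)/def2-SVP in the gas phase.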